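`CC(C)[CH2:9][OH:4].O=[C:2]=[NH:7]`

Notes to self on this step. C9 is the alcohol carbon of isobutyl alcohol: it bears an isopropyl group, H9, one further hydrogen and O4, and O4 bears H4. The partner is isocyanic acid, where C2 stands between N7 and an oxygen, double-bonded to each, and N7 bears one hydrogen of its own. As drawn: `CC(C)[CH2:9][OH:4].O=[C:2]=[NH:7]>>CC(C)[CH:9]=[O:4].O=[CH:2][NH2:7]`. The bonds that change in this step: a carbon-hydrogen bond forms, a hydrogen-nitrogen bond forms, a carbon-hydrogen bond breaks, a hydrogen-oxygen bond breaks, a carbon-oxygen single bond becomes a double bond and a carbon-nitrogen double bond becomes a single bond; the members of its class, steps that start from two molecules, drawn from a public data set and recomputed here, share this pattern. The class takes in which changing bonds share an atom and leaves out all else in a structure; in size the members go up to 8 non-hydrogen atoms.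

Putting labels on that: two hydrogens pass from the alcohol to isocyanic acid in the same step. H9 goes from carbon to carbon: C9-H9 breaks and C2-H9 forms. H4 goes from oxygen to nitrogen: O4-H4 breaks and N7-H4 forms. C9-O4 rises to a double bond, and N7-C2 drops to a single bond. At the saddle point the reacting atoms form a ring of six atoms: C9, H9, C2, N7, H4 and O4. New in the products: C9 is now the aldehyde carbon of isobutyraldehyde, bearing the isopropyl group and one hydrogen; C2 is the carbon of formamide, bearing the former H9, and N7 bears two hydrogens.

Barriers from the separated molecules, in electronic energy, in the gas phase, on geometries optimised at B3LYP-D3(BJ)/def2-SVP. From B3LYP/def2-SVP to B3LYP-D3(BJ)/def2-SVP this step's barrier goes from 30.2 kcal/mol to 25.7 kcal/mol: by -4.5 kcal/mol. In its class, 31 steps computed alike, the same change comes to -4.7 kcal/mol in the median and to between -5.7 kcal/mol and -3.8 kcal/mol in eight of ten: this step lies inside that span. The barrier at B3LYP-D3(BJ)/def2-SVP of a next step computed alike is estimated by its barrier at B3LYP/def2-SVP with the class's median added, give or take 1.0 kcal/mol: in the class itself that held for eight of ten or more of the steps. With nothing added this step's barriers at B3LYP/def2-SVP and at B3LYP-D3(BJ)/def2-SVP lie 4.5 kcal/mol apart; the class's median added gives a sum of 25.5 kcal/mol, 0.2 kcal/mol away: within the allowance. This step is one of the 31 steps counted.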